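On the drawn structures, `CO/[CH:6]=[CH:1]/COC/[CH:8]=[C:2](\F)[CH:3]=[CH2:4]>>CO[C@@H:6]1[CH2:4][CH:3]=[C:2](F)[C@H:8]2COC[C@H:1]21`, a methoxy group sits on C6, and its neighbour C1 carries a methylene group of the tether. The tether runs through one oxygen atom to a second methylene group on C8. A fluorine atom sits on C2, between C8 and C3, and C4 is a bare methylene end.

As drawn, from left to right, this step is an intramolecular Diels-Alder reaction.

Which bonds change? Two bonds form: C4-C6 and C8-C1. C6-C1, C2-C8 and C4-C3 each drop to a single bond, and C3-C2 rises to a double bond. C4, C3, C2, C8, C1 and C6 make up a six-membered ring in the product. C8 and C1 also belong to a five-membered ring that holds the oxygen atom of the tether.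

Where were the structures found? The saddle point and the minima on both sides were optimised at B3LYP-D3(BJ)/def2-SVP, and the ring fusion at that saddle point is cis. For the energies, the level is B3LYP-D3(BJ)/def2-SVP in the gas phase, the energies are given in electronic energy and a barrier is counted from the reactant at its lowest located minimum, unless something else is named.

How high is the barrier at the geometries' own level, and what does the step release? The step has a barrier of 28.8 kcal/mol at B3LYP-D3(BJ)/def2-SVP in the gas phase, in electronic energy, above the reactant at its lowest located minimum. Beside that barrier stands a -34.0 kcal/mol reaction energy at B3LYP-D3(BJ)/def2-SVP in the gas phase, in electronic energy, between the reactant and the product, each at its lowest located minimum.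

What do single points give with the dispersion term left out and the basis set kept? The step then has a barrier of 35.0 kcal/mol at B3LYP/def2-SVP//B3LYP-D3(BJ)/def2-SVP in the gas phase, in electronic energy, above the reactant at its lowest located minimum. Beside it stands a -30.0 kcal/mol reaction energy at B3LYP/def2-SVP//B3LYP-D3(BJ)/def2-SVP in the gas phase, in electronic energy, between the reactant and the product, each at its lowest located minimum. At B3LYP-D3(BJ)/def2-SVP, in electronic energy, the D3(BJ) dispersion term lowers the barrier, counted from the reactant at its lowest located minimum, by 6.2 kcal/mol.

What does another basis set give with the dispersion term kept? On the same geometries, the step has a barrier of 28.7 kcal/mol at B3LYP-D3(BJ)/6-31G(d)//B3LYP-D3(BJ)/def2-SVP in the gas phase, in electronic energy, above the reactant at its lowest located minimum. With it comes a -34.3 kcal/mol reaction energy at B3LYP-D3(BJ)/6-31G(d)//B3LYP-D3(BJ)/def2-SVP in the gas phase, in electronic energy, between the reactant and the product, each at its lowest located minimum. In electronic energy in the gas phase, the change from B3LYP-D3(BJ)/def2-SVP to B3LYP-D3(BJ)/6-31G(d)//B3LYP-D3(BJ)/def2-SVP moves the barrier, counted from the reactant at its lowest located minimum, by 0.1 kcal/mol: the two values count as about the same.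

Three levels remain, and they share a functional. What does the one with the basis set just used give? The step has a barrier of 30.7 kcal/mol at M06-2X/6-31G(d)//B3LYP-D3(BJ)/def2-SVP in the gas phase, in electronic energy, above the reactant at its lowest located minimum. Beside it stands a -40.3 kcal/mol reaction energy at M06-2X/6-31G(d)//B3LYP-D3(BJ)/def2-SVP in the gas phase, in electronic energy, between the reactant and the product, each at its lowest located minimum. In electronic energy in the gas phase, the change from B3LYP-D3(BJ)/def2-SVP to M06-2X/6-31G(d)//B3LYP-D3(BJ)/def2-SVP raises the barrier, counted from the reactant at its lowest located minimum, by 1.9 kcal/mol.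

And at M06-2X/6-311+G(d,p)? On those geometries, the step has a barrier of 32.0 kcal/mol at M06-2X/6-311+G(d,p)//B3LYP-D3(BJ)/def2-SVP in the gas phase, in electronic energy, above the reactant at its lowest located minimum. With it comes a -37.0 kcal/mol reaction energy at M06-2X/6-311+G(d,p)//B3LYP-D3(BJ)/def2-SVP in the gas phase, in electronic energy, between the reactant and the product, each at its lowest located minimum. In electronic energy in the gas phase, the change from B3LYP-D3(BJ)/def2-SVP to M06-2X/6-311+G(d,p)//B3LYP-D3(BJ)/def2-SVP raises the barrier, counted from the reactant at its lowest located minimum, by 3.2 kcal/mol.

What remains is M06-2X/def2-TZVP. How high is the barrier there? The step has a barrier of 33.2 kcal/mol at M06-2X/def2-TZVP//B3LYP-D3(BJ)/def2-SVP in the gas phase, in electronic energy, above the reactant at its lowest located minimum. Beside it stands a -35.4 kcal/mol reaction energy at M06-2X/def2-TZVP//B3LYP-D3(BJ)/def2-SVP in the gas phase, in electronic energy, between the reactant and the product, each at its lowest located minimum. In electronic energy in the gas phase, the change from B3LYP-D3(BJ)/def2-SVP to M06-2X/def2-TZVP//B3LYP-D3(BJ)/def2-SVP raises the barrier, counted from the reactant at its lowest located minimum, by 4.4 kcal/mol.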